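`Cl[C:9]1=[CH:2]C[CH:3]=[CH:7]1.C[C:8](c1ncco1)=[S:5]`

C3-C8 and C2-S5 are the two bonds that have to be made in `Cl[C:9]1=[CH:2]C[CH:3]=[CH:7]1.C[C:8](c1ncco1)=[S:5]>>C[C@@:8]1(c2ncco2)[C@@H:3]2C[C@@H:2]([C:9](Cl)=[CH:7]2)[S:5]1`. In the same step C8-S5 drops to a single bond, C3-C7 drops to a single bond, C9-C2 drops to a single bond, and C7-C9 rises to a double bond. As drawn, from left to right, this step is a hetero-Diels-Alder reaction of a diene with a thiocarbonyl compound.

Partner A is `Cl[C:9]1=[CH:2]C[CH:3]=[CH:7]1`, which bears C2, C3, C7 and C9, and partner B is `C[C:8](=[S:5])c1ncco1`, which bears S5 and C8. Partner A is a five-membered ring in which a methylene group links C2 and C3. Its chlorine sits on C9, which is bonded directly to the reacting atom C2, while C7 bears a hydrogen. In partner B, C8 carries a methyl group and an oxazole ring. What the drawing leaves open is plain enough: does an intermediate lie between the two ends, or do all these bonds change along a single path?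

Along the path the bonds change in one stage. At the transition state the reacting atoms form a ring of six atoms, and the arrangement is exo.

How long are the new bonds at that point? The optimised structure has lengths of 2.40 Å for C3-C8 and 2.32 Å for C2-S5 at the transition state. The path then ends with C3-C8 measuring 1.58 Å at the product end of the path and C2-S5 measuring 1.88 Å.

Lengths of a carbon-carbon and a carbon-sulfur bond are hard to set side by side, and bond orders offer a common scale. Charges are IAO charges and bond orders are Wiberg bond orders in the IAO basis, at B3LYP-D3(BJ)/def2-SVP. Which of the two new bonds has come further? The bond order of C3-C8 at the transition state, 0.28, is smaller than that of C2-S5, 0.44, and at the transition state, C3-C8 is less advanced than C2-S5. C3-C8 has covered 29% of the way to its product bond order at the transition state, and C2-S5 has covered 46% of the way to its product bond order.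

Where, then, does the saddle point lie between reactants and product? The two forming bonds have made 37% of their change in bond order on average, and this is an early transition state.

What has happened to the thiocarbonyl unit by this point? Its bond stands at a C8-S5 bond order of 1.39 at the transition state. Does charge shift between its two atoms? The carbon has -0.06 e on C8 at the reactant end of the path, then -0.13 e on C8 at the transition state. The sulfur has -0.02 e on S5 at the reactant end of the path, then 0.00 e on S5 at the transition state.

Now the energies. Unless something else is named, an energy here is an electronic energy with zero-point energy at ωB97M-V/def2-TZVP on geometries from B3LYP-D3(BJ)/def2-SVP in the gas phase and a barrier is counted from the separated molecules. How high is the saddle point? The calculation gives a barrier of 8.8 kcal/mol at ωB97M-V/def2-TZVP//B3LYP-D3(BJ)/def2-SVP in the gas phase, in electronic energy with zero-point energy, above the separated molecules.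

What does it cost to bend each partner into its shape at the saddle point? The electronic distortion energy of partner A at B3LYP-D3(BJ)/def2-SVP in the gas phase, 13.5 kcal/mol, is larger than that of partner B, 8.3 kcal/mol. Set beside these costs stands an electronic interaction energy of -20.2 kcal/mol between the two distorted partners at the transition state at B3LYP-D3(BJ)/def2-SVP in the gas phase.

Where does the step end? The product lies at a -25.9 kcal/mol reaction energy at ωB97M-V/def2-TZVP//B3LYP-D3(BJ)/def2-SVP in the gas phase, in electronic energy with zero-point energy, between the separate, relaxed molecules of the two sides.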